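`O=[N+]([O-])c1ccc(-c2ccc(-[c:5]3[o:4][c:7](=O)[s:2][n:9]3)o2)cc1`

Two bonds have to break in this step, C5-O4 and S2-C7, and you can find both in the reaction as drawn: `O=[N+]([O-])c1ccc(-c2ccc(-[c:5]3[o:4][c:7](=O)[s:2][n:9]3)o2)cc1>>O=[C:7]=[O:4].O=[N+]([O-])c1ccc(-c2ccc([C:5]#[N+:9][S-:2])o2)cc1`. The step drawn here, read from left to right, is a loss of carbon dioxide from a 1,3,4-oxathiazol-2-one to a nitrile sulfide.

What do you have on the left? You have one molecule, built around a five-membered ring of C5, O4, C7, S2 and N9. Walk around that ring and you meet C7 between O4 and S2, with a carbonyl oxygen outside the ring. C5 stands between O4 and N9. What does C5 carry? It carries the ring's one substituent, a furan ring, joined through a carbon next to the furan oxygen. The other carbon next to that oxygen bears a benzene ring, and that benzene ring has a nitro group para to the furan. Furan, benzene ring and nitro group are drawn the same on both sides of the arrow, and the sulfur-nitrogen bond stays in place as well.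

So where do the atoms of the ring end up? They end up in two molecules. C7 leaves with O4 and its carbonyl oxygen, and C7-O4 rises to a double bond. That gives you the carbon dioxide. And the other product? C5 now bears the furan and N9 alone, and C5-N9 is drawn as a triple bond. N9 carries a formal positive charge, and S2, now bonded to N9 alone, stands at the end of the chain with a formal negative charge.

On geometries from B3LYP-D3(BJ)/def2-SVP throughout: electronic energies in the gas phase, with barriers from the reactant at its lowest located minimum. 35.7 kcal/mol at B3LYP-D3(BJ)/def2-SVP, 35.6 kcal/mol at B3LYP-D3(BJ)/def2-TZVP: this step's barrier moves by -0.1 kcal/mol between the two. In its class, 97 steps computed alike, the same change comes to -0.6 kcal/mol in the median and to between -0.8 kcal/mol and -0.3 kcal/mol in eight of ten: this step lies over the upper end of that span. A next step of this class computed alike: its barrier at B3LYP-D3(BJ)/def2-SVP plus the class's median, give or take 0.3 kcal/mol, is what to expect at B3LYP-D3(BJ)/def2-TZVP: it held in eight of ten or more of these steps. This step's own sum, 35.1 kcal/mol, misses its barrier at B3LYP-D3(BJ)/def2-TZVP by 0.5 kcal/mol: more than the allowance. This step's barrier is better taken from ωB97M-V/def2-TZVP, which on the same geometries gives 44.3 kcal/mol.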